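Start with the groups that the drawing puts on the reacting atoms: `C[N-:8][N+:1]#[C:6]C(F)(F)F.O=C(C(F)(F)F)[CH:4]=[CH2:3]>>C[N:8]1[N:1]=[C:6](C(F)(F)F)[CH2:3][C@@H:4]1C(=O)C(F)(F)F`. The left-hand molecule, `C[N-:8][N+:1]#[C:6]C(F)(F)F`, has a chain of three reacting atoms, N8, N1 and C6. N8 carries a methyl group and the formal negative charge. N1, in the middle, carries the formal positive charge and no substituent. C6 is joined to N1 by a triple bond and carries a trifluoromethyl group. The other molecule, `[CH2:3]=[CH:4]C(=O)C(F)(F)F`, offers the two carbons of its double bond. C3 is a bare methylene end with two hydrogens. C4 has one hydrogen and is bonded to a ketone carbonyl carbon, and that carbonyl carbon carries a trifluoromethyl group of its own. One of the two trifluoromethyl groups therefore stands directly on a reacting atom, and the other stands on the carbonyl carbon attached to C4.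

The step drawn here, read from left to right, is a 1,3-dipolar cycloaddition of a nitrile imine to an alkene.

Now follow the atoms into the product, `C[N:8]1[N:1]=[C:6](C(F)(F)F)[CH2:3][C@@H:4]1C(=O)C(F)(F)F`. The C6-C3 bond forms, and the N8-C4 bond forms. These two new bonds close a five-membered ring of N8, N1, C6, C3 and C4. Each end of the three-atom chain takes one carbon of the double bond: the carbon with the trifluoromethyl group joins the bare methylene end, and the nitrogen with the methyl group joins the carbon with the ketone. C3-C4 drops to a single bond, and C3 is a ring methylene in the product. C6-N1 goes from the triple bond of the drawing to a double bond, the one double bond in the ring. No bond breaks as drawn. The formal charges on N8 and N1 are gone in the product. The groups stay where they were: the methyl group on N8, the trifluoromethyl group on C6, and the ketone with its trifluoromethyl group on C4, which keeps its hydrogen and is drawn as a stereocentre with one configuration. At the saddle point the reacting atoms form a ring of five atoms, and the ketone carbonyl group there is s-trans to the reacting C3-C4 double bond.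

At B3LYP-D3(BJ)/def2-SVP in the gas phase: electronic energies, counted from the complex of the two partners; a bond's progress is the share made of its change in Wiberg bond order between the path's two ends. 2.8 kcal/mol up to the saddle point, -57.5 kcal/mol from end to end of the path. The saddle point has C6-C3 at 2.31 Å (bond order 0.25) and N8-C4 at 2.59 Å (bond order 0.12). There the two forming bonds have come 17% of their way on the mean; in its class, 273 steps computed alike, the median is 23% and eight of ten lie between 19% and 26%: this step lies under the lower end of that span. Up to a reaction energy of -56.0 kcal/mol, their median, these steps make up the more downhill half, with saddle points at a median of 22%; the other half at 25%: in this class the bonds have come less far at the saddle points of the more downhill steps; this step is of the more downhill half. Three classes, computed alike and ordered by their median reaction energies, each with that median and, behind it, the median of how far the bonds have come at its saddle points: this step's own class, 273 steps: -56.0 kcal/mol, 23%; 97 steps of the kind a transfer of two hydrogens from an amine borane to a carbonyl group: -15.3 kcal/mol, 38%; 210 steps of the kind an electrocyclic ring opening of a cyclobutene: -9.5 kcal/mol, 45%. A next step of this step's class has 4 points to allow for around the class's median: eight of ten or more of its steps keep within that; less far the more downhill that next step is.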